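How far along its path does the saddle point of this step lie, and where does that place it among the steps of its class? The groups at the reacting atoms can be read off the reaction as drawn, `[CH3:8][OH:6].CC(C)C[N:5]=[C:3](C)C>>[CH2:8]=[O:6].CC(C)C[NH:5][CH:3](C)C`. On the left stand the alcohol `[CH3:8][OH:6]`, which is methanol, and the imine `C[C:3](C)=[N:5]CC(C)C`. In methanol, C8 carries H8 and two other hydrogens, and its one remaining bond goes to O6. O6 carries H6 and nothing else, and C8 bears no carbon group. In the imine, C3 carries two methyl groups and is doubly bonded to N5. C3 bears no hydrogen as drawn, and neither does N5. The other substituent on N5 is an isobutyl group, attached through its methylene carbon, with the branch point one carbon further out. None of the species drawn carries a formal charge. As drawn, from left to right, this step is an uncatalysed transfer of two hydrogens from an alcohol to an imine.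

The account of the step goes atom by atom. On the carbon side, H8-C8 breaks and H8-C3 forms. On the heteroatom side, O6-H6 breaks and H6-N5 forms. That makes two bonds that form and two that break. C8-O6 rises to a double bond, and C3-N5 drops to a single bond. The hydrogens H8 and H6 both start on methanol and both end on the former imine. The products are formaldehyde, `[CH2:8]=[O:6]`, and the amine `CC(C)C[NH:5][CH:3](C)C`. In formaldehyde, C8 keeps its two other hydrogens and O6 bears no hydrogen. In the amine, C3 carries its two methyl groups, the former H8 and N5, which makes it the central carbon of an isopropyl group. N5 now carries the former H6, this isopropyl group and the isobutyl group, which has stayed as it was drawn. The question therefore concerns four bonds to hydrogen, those to H8 and to H6, followed along the path from the saddle point down to both ends.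

Energies are electronic, at B3LYP-D3(BJ)/def2-SVP in the gas phase, counted from the complex of the two partners; how far a bond has come means the share made of its change in Wiberg bond order between the path's two ends. 33.4 kcal/mol is the barrier, +9.8 kcal/mol the reaction energy. The saddle point has H8-C3 at 1.54 Å (bond order 0.31), H6-N5 at 1.10 Å (bond order 0.68), H8-C8 at 1.27 Å (bond order 0.61) and O6-H6 at 1.48 Å (bond order 0.21). The 76 steps of its class, computed alike, have a median of 52% for how far the four forming and breaking bonds have come at the saddle point, and eight of ten lie between 49% and 56%; here it is 54% on the mean: this step lies inside that span. Cut in two at their median reaction energy, +3.8 kcal/mol, these steps part so: the less uphill half has its saddle points at a median of 50%, the other half at 54%: in this class the bonds have come less far at the saddle points of the less uphill steps; this step is of the more uphill half. Its class beside two others computed alike, in the order of their median reaction energies; each gives that median and the median of how far the bonds have come at the saddle points: a 1,5-electrocyclisation of an N-vinyl nitrile imine, 104 steps: -39.9 kcal/mol, 26%; a 1,3-dipolar cycloaddition of an azimine to an alkene, 202 steps: -29.3 kcal/mol, 39%; this step's class, 76 steps: +3.8 kcal/mol, 52%. Eight of ten or more of the steps of this step's class keep within 4 points of its median; allow for as much on a next step of the class; less far the less uphill that next step is. At the more reliable ωB97M-V/def2-TZVP the median reaction energy for the 1,5-electrocyclisation of an N-vinyl nitrile imine would be about -51 kcal/mol in place of -39.9 kcal/mol.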